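`c1coc(-[c:11]2[c:2]([O:3][CH2:8][CH:10]=[CH2:9])[cH:6][cH:4][cH:7][cH:13]2)c1`

The ether carries two substituents on neighbouring ring carbons. C2 bears O3, and O3 bears the allyl chain C8, C10, C9, whose double bond lies between C10 and C9. The neighbour C11 bears a furan ring, while C6, C4, C7 and C13 each hold a hydrogen. As drawn, the step is `c1coc(-[c:11]2[c:2]([O:3][CH2:8][CH:10]=[CH2:9])[cH:6][cH:4][cH:7][cH:13]2)c1>>c1coc([C@@:11]2([CH2:9][CH:10]=[CH2:8])[C:2](=[O:3])[CH:6]=[CH:4][CH:7]=[CH:13]2)c1`.

Reading the two sides, C11-C9 forms and O3-C8 breaks. C2-O3 rises to a double bond, C8-C10 rises to a double bond, and C10-C9 drops to a single bond. C11 ends up carrying both the furan ring and the allyl chain, so the carbon ring of the product holds a carbonyl group at C2 and a quaternary carbon at C11. As drawn, from left to right, this step is a Claisen-type [3,3]-sigmatropic rearrangement of an allyl vinyl or allyl aryl ether, sulfide or amine. In the calculation the transition state has a boat shape.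

From the structures one would expect the boat shape and the loss of the aromatic ring to raise the barrier. The forecaster reasoned that O3-C8 would stretch and weaken ahead of C11-C9, because the aryloxy fragment would leave readily and the substituted carbon C11 would bond reluctantly. The forecaster judged that the dearomatized product would be high in energy, so the transition state should lie late. The forecaster expected a single transition state and no intermediate, so that the path would run in one stage.

Unless the sentence names something else, read every energy as electronic energy at B3LYP-D3(BJ)/def2-SVP in the gas phase and every barrier as measured from the minimum at the reactant end of the path. Bond orders are Wiberg bond orders in the IAO basis. The atoms to follow along the path are C11, C9, O3 and C8. 3% of the way along the stretch of the path in which the bonds change, the electronic energy at B3LYP-D3(BJ)/def2-SVP in the gas phase lies 12.5 kcal/mol above the minimum at the reactant end of the path; C11-C9 measures 2.82 Å (bond order 0.02), O3-C8 measures 1.60 Å (0.81).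

Where does the transition state lie? The transition state lies at 59% of the stretch of the path in which the bonds change. The calculation assigns the saddle point a 41.8 kcal/mol barrier above the minimum at the reactant end of the path, in electronic energy at ωB97M-V/def2-TZVP//B3LYP-D3(BJ)/def2-SVP in the gas phase. Along the path itself the climb comes to a 33.4 kcal/mol barrier above the minimum at the reactant end of the path, in electronic energy at B3LYP-D3(BJ)/def2-SVP in the gas phase. The blind forecast of 35.0 kcal/mol for the barrier in electronic energy above the minimum at the reactant end of the path at B3LYP-D3(BJ)/def2-SVP in the gas phase came out 1.6 kcal/mol too high, which counts as a hit. On the position of the saddle point, the blind forecast that the transition state would be late does not hold: judged by how far the bond changes have come at the transition state, 58% on average (under 40% early, over 60% late), the transition state is central; the per cent of the stretch says where it lies on the way, which is another measure.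

Do O3-C8 and C11-C9 change together or one after the other? O3-C8 reaches half of its change at 27% of the stretch of the path in which the bonds change, and C11-C9 reaches half of its change at 73% of that stretch. The blind forecast that O3-C8 would change before C11-C9 along the path holds: along the path O3-C8 changes before C11-C9. As for the course of the whole path, the forecast that the path would run in one stage holds: the path runs in one stage.

Past the saddle point, C11-C9 and O3-C8 are the bonds to read once more. 76% of the way along the stretch of the path in which the bonds change, the electronic energy at B3LYP-D3(BJ)/def2-SVP in the gas phase lies 32.0 kcal/mol above the minimum at the reactant end of the path; C11-C9 measures 2.11 Å (bond order 0.49), O3-C8 measures 2.68 Å (0.06). The point at 76% of that stretch is not the path's end: its energy stands 16.1 kcal/mol above the minimum at the product end of the path. The step as a whole carries a 15.9 kcal/mol reaction energy between the minima at the two ends of the path, in electronic energy at B3LYP-D3(BJ)/def2-SVP in the gas phase.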